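Start with what sits on the reacting atoms in `CCC[C:8]#[N+:4][S-:1].CS[C:5](C)=[CH2:6]>>CCC[C:8]1=[N:4][S:1][CH2:6][C@@:5]1(C)SC`. As drawn, from left to right, this step is a 1,3-dipolar cycloaddition of a nitrile sulfide to an alkene.

The nitrile sulfide is a three-atom chain of C8, N4 and S1. C8 carries a straight propyl chain and no hydrogen, and it is drawn with a triple bond to N4. N4 bears a formal positive charge. S1, at the other end of the chain, bears a formal negative charge and has nothing attached but N4.

The alkene has two different ends. C5 carries a methyl group and a methylthio group, attached through its sulfur, and has no hydrogen. C6 is a methylene end with two hydrogens and no other substituent. The sulfur of the methylthio group is a bystander in the drawing: it keeps both of its bonds.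

Two bonds form, and each joins the two molecules. C8-C5 forms between the carbon end of the chain and the substituted end of the alkene. S1-C6 forms between the sulfur end of the chain and the methylene end. C8-N4 is drawn triple on the left and double on the right. C5-C6 drops to a single bond. No bond breaks as drawn, and no atom leaves.

The product is a neutral five-membered ring of C8, N4, S1, C6 and C5, with the formal charges gone. C5 now bears four different groups and is drawn as a stereocentre, S1 now has two bonds, and C6 is a ring methylene.

The geometries come from B3LYP-D3(BJ)/def2-SVP; the barriers, electronic energies in the gas phase, count from the separated molecules. This step's barrier is 5.3 kcal/mol at B3LYP-D3(BJ)/def2-SVP and 8.8 kcal/mol at B3LYP-D3(BJ)/def2-TZVP: it moves by +3.5 kcal/mol. In its class, 453 steps computed alike, the same change comes to +3.0 kcal/mol in the median and to between +2.2 kcal/mol and +4.1 kcal/mol in eight of ten: this step lies inside that span. The barrier at B3LYP-D3(BJ)/def2-SVP with the class's median added came within 1.1 kcal/mol of the barrier at B3LYP-D3(BJ)/def2-TZVP in eight of ten or more of these steps: allow for as much on a next step of the class. For this step the sum is 8.3 kcal/mol and the barrier at B3LYP-D3(BJ)/def2-TZVP 8.8 kcal/mol: 0.5 kcal/mol apart, within the allowance.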